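`C[CH:3]=[N+:5]=[N-:7].C[C:2]#[C:8]c1cccnc1`

C3 carries a methyl group and a hydrogen and stands at the end of the chain C3, N5, N7. C2 carries a methyl group, and C8, its partner in the triple bond, carries the pyridyl ring. As drawn, the reaction is `C[CH:3]=[N+:5]=[N-:7].C[C:2]#[C:8]c1cccnc1>>C[C@@H:3]1[N:5]=[N:7][C:8](c2cccnc2)=[C:2]1C`.

As drawn, from left to right, this step is a 1,3-dipolar cycloaddition of a diazo compound to an alkyne.

Two bonds form, C3-C2 and N7-C8, and the product holds a ring of five atoms. C3-N5 drops to a single bond, and C2-C8 is drawn triple on the left and double on the right.

What can be asked of these structures before any energy is known? Two things: how high the step should stand, and how far it should fall. The forecaster reasoned that the methyl group on C3 would raise the frontier orbital of the dipole. It reasoned that the pyridyl ring would make the alkyne electron-poor and lower the barrier somewhat. The forecaster argued that the methyl group on C2 would push the other way. It judged that the missing ester-like group would keep the frontier orbital gap moderate. The forecaster reasoned that two pi bonds would be traded for two new sigma bonds. It expected a strongly downhill step since the diazo compound should start high in energy. It thought the alkyne would add to that.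

A number needs its terms laid down: the level is ωB97M-V/def2-TZVP//B3LYP-D3(BJ)/def2-SVP in the gas phase, the energies are given in electronic energy and a barrier is counted from the separated molecules, unless something else is named. How high, then, is the saddle point? The calculation arrives at a barrier that comes to 16.5 kcal/mol in electronic energy above the separated molecules at ωB97M-V/def2-TZVP//B3LYP-D3(BJ)/def2-SVP in the gas phase. The blind forecast of 17.0 kcal/mol for the barrier in electronic energy above the separated molecules at ωB97M-V/def2-TZVP//B3LYP-D3(BJ)/def2-SVP in the gas phase turned out 0.5 kcal/mol too high, which counts as a hit.

Is one kind of energy enough? Vibrations at their lowest level come in with a barrier that comes to 17.7 kcal/mol in electronic energy with zero-point energy above the separated molecules at ωB97M-V/def2-TZVP//B3LYP-D3(BJ)/def2-SVP in the gas phase. Thermal terms bring us to a barrier that comes to 17.0 kcal/mol in enthalpy above the separated molecules at ωB97M-V/def2-TZVP//B3LYP-D3(BJ)/def2-SVP in the gas phase. What happens once the count reaches free energy? Harmonic vibrations yield a barrier that comes to 30.6 kcal/mol in free energy (harmonic, 1 atm) above the separated molecules at ωB97M-V/def2-TZVP//B3LYP-D3(BJ)/def2-SVP in the gas phase. The low modes are a separate choice, and their treatment yields a barrier that comes to 31.0 kcal/mol in free energy (low modes after Grimme, 1 atm) above the separated molecules at ωB97M-V/def2-TZVP//B3LYP-D3(BJ)/def2-SVP in the gas phase.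

One choice remains. The standard state of a dissolved species is the reference concentration to which its free energy is referred, the molar scale in place of a gas pressure. On that footing the harmonic count stands at a barrier that comes to 28.7 kcal/mol in free energy (harmonic, 1 M) above the separated molecules at ωB97M-V/def2-TZVP//B3LYP-D3(BJ)/def2-SVP in the gas phase. The low-mode count next to it is a barrier that comes to 29.1 kcal/mol in free energy (low modes after Grimme, 1 M) above the separated molecules at ωB97M-V/def2-TZVP//B3LYP-D3(BJ)/def2-SVP in the gas phase.

Every figure so far starts from the separated molecules. Is that the only sensible start? The two partners can meet in a complex, and the count can begin there. From that minimum the step needs a barrier that comes to 20.7 kcal/mol in electronic energy above the complex of the two partners at ωB97M-V/def2-TZVP//B3LYP-D3(BJ)/def2-SVP in the gas phase. The low-mode count from the same start is a barrier that comes to 22.8 kcal/mol in free energy (low modes after Grimme, 1 atm) above the complex of the two partners at ωB97M-V/def2-TZVP//B3LYP-D3(BJ)/def2-SVP in the gas phase. How far apart do the two zeros lie? Counted from the complex of the two partners the barrier in electronic energy at B3LYP-D3(BJ)/def2-SVP in the gas phase is 5.5 kcal/mol higher than counted from the separated molecules. One caution: in a basis of this size each partner borrows the other's basis functions once the two are close, which lowers the complex and the transition state by a few kcal/mol against the separated molecules (basis-set superposition).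

Where does the step lead? The path has a reaction energy that comes to -53.5 kcal/mol in electronic energy between the minima at the two ends of the path at ωB97M-V/def2-TZVP//B3LYP-D3(BJ)/def2-SVP in the gas phase. The path also has a reaction energy that comes to -48.9 kcal/mol in electronic energy between the minima at the two ends of the path at B3LYP-D3(BJ)/def2-SVP in the gas phase. The step has a reaction energy that comes to -57.8 kcal/mol in electronic energy between the separate, relaxed molecules of the two sides at ωB97M-V/def2-TZVP//B3LYP-D3(BJ)/def2-SVP in the gas phase. The blind forecast of -47.0 kcal/mol for the reaction energy in electronic energy between the separate, relaxed molecules of the two sides at ωB97M-V/def2-TZVP//B3LYP-D3(BJ)/def2-SVP in the gas phase turned out 10.8 kcal/mol too high.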